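Which groups sit at the reacting atoms? The step as drawn is `FC(F)C/[C:2](=[O+:9]/[O-:6])[CH2:3]C(F)F>>FC(F)C/[C:2]([O:9][OH:6])=[CH:3]/C(F)F`. On the left, C2 carries two chains of the same kind, each a methylene carbon bearing a difluoromethyl group. C3 is the methylene carbon of one of these chains, and H3 is one of its two hydrogens.

The step drawn here, read from left to right, is a 1,4-shift of a hydrogen from the syn alkyl group of a carbonyl oxide to its end oxygen.

What is the molecule on each side? The reactant is a carbonyl oxide: C2 is double-bonded to O9, O9 bears a formal positive charge, and O6, singly bonded to O9, bears a formal negative charge. The product is an uncharged hydroperoxide: O6 carries the former H3, and O9 links O6 to C2.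

Which bonds differ between the two sides? H3-O6 is new on the product side, and H3-C3 is gone. C3-C2 rises to a double bond, and C2-O9 drops to a single bond.

What stands at the two carbons on the product side? C3 bears one hydrogen and the difluoromethyl group. C2 bears O9 and the other chain.

A reaction energy is the difference between the reactant and the product, each at its lowest located minimum; one set of geometries, optimised at B3LYP-D3(BJ)/def2-SVP, serves both levels; electronic energies in the gas phase are used throughout. The reaction energy of this step is -21.0 kcal/mol at M06-2X/def2-TZVP, -19.3 kcal/mol at ωB97M-V/def2-TZVP, a shift of +1.7 kcal/mol. For this class (62 counted steps), the shift has a median of +1.7 kcal/mol, eight of ten from +1.3 kcal/mol to +2.2 kcal/mol; this step is among those counted and lies inside that span. With a further step of this class in hand, add 1.7 kcal/mol to its reaction energy at M06-2X/def2-TZVP to estimate the one at ωB97M-V/def2-TZVP, allowing 0.5 kcal/mol, that span's farthest reach from its median; the margin is on the shift between the two levels alone, not on how accurate either level is. Worked on this step, -21.0 kcal/mol plus 1.7 kcal/mol makes -19.3 kcal/mol: the value at ωB97M-V/def2-TZVP, to the tenth.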